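`c1ccc(/[CH:7]=[CH:8]\[CH2:1][O:2][C:4]#[N:3])cc1>>c1ccc([C@H:7]([N:3]=[C:4]=[O:2])[CH:8]=[CH2:1])cc1`

`CC(C)O/[CH:7]=[CH:8]\[CH2:1][O:2][C:4]#[N:3]>>CC(C)O[C@@H:7]([CH:8]=[CH2:1])[N:3]=[C:4]=[O:2]`

Each of the two reactions drawn here, read from left to right, is a [3,3]-sigmatropic rearrangement of an allylic cyanate or thiocyanate to an isocyanate or isothiocyanate.

The single change between the two structures is the group on C7: the phenyl member carries a phenyl ring there, attached through a ring carbon, and the isopropoxy member carries an isopropoxy group, attached through its oxygen. The rest of the reactant is common to both. C7 is doubly bonded to C8, C8 is joined to the methylene carbon C1, and C1 is bonded to O2. O2 bears a cyano group, whose carbon C4 is triply bonded to N3. Each reactant is an allylic cyanate. In both reactions, the new bond N3-C7 forms and the bond O2-C1 breaks, and the reacting atoms form a ring of six atoms at the transition state. As drawn, C8-C7 drops to a single bond, C1-C8 rises to a double bond, C4-O2 rises to a double bond, and the triple bond N3-C4 becomes a double bond. The varied group stands directly on C7, an atom that gains a bond. Each product is an isocyanate in which C7 bears the varied group, a hydrogen, N3 and a vinyl group made up of C8 and C1.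

Both members' barriers are counted from the reactant at its lowest located minimum; the geometries come from B3LYP-D3(BJ)/def2-SVP for both kinds of energy, the harmonic frequencies from the same level; all barriers here come from one level, B3LYP-D3(BJ)/def2-SVP, in the gas phase; two barriers that lie 1.0 kcal/mol or less apart count as too close to call; a zero-point-corrected energy holds the electronic energy and the zero-point energy of the harmonic vibrations. The phenyl member comes to a barrier of 14.5 kcal/mol in electronic energy, the isopropoxy member to one of 9.3 kcal/mol; the gap is 5.2 kcal/mol, and the lower barrier is the isopropoxy member's. The barriers in the zero-point-corrected energy are 13.0 kcal/mol for the phenyl member and 8.1 kcal/mol for the isopropoxy member; the gap is 4.9 kcal/mol, and the lower barrier is the isopropoxy member's. Between electronic energy and the zero-point-corrected energy the two barriers move by -1.5 kcal/mol (the phenyl member) and -1.2 kcal/mol (the isopropoxy member); with its sign, as the isopropoxy member's barrier less the phenyl member's, the gap reads -5.2 kcal/mol and then -4.9 kcal/mol: a move of 0.3 kcal/mol. Over 206 counted pairs, made of 148 reactions of this class, by size, the median move is 1.1 kcal/mol for a barrier and 0.2 kcal/mol for a gap, and eight gaps of ten move by 0.3 kcal/mol or less; 141 of the pairs have a gap that is called in electronic energy: in the zero-point-corrected energy the order is kept in 138 of these, turned round in none and too close to call in 3; this pair is among those counted. Where a further pair of the class comes in, carry the gap over from electronic energy to the zero-point-corrected energy unchanged and allow 0.3 kcal/mol, which covers eight cases of ten; a single barrier is another matter: its median move, 1.1 kcal/mol, is at least twice the gap's, 0.2 kcal/mol; the 0.3 kcal/mol comes from the spread of the gaps' moves and says nothing of the error of the harmonic treatment. This pair's own move of the gap, 0.3 kcal/mol, lies within the 0.3 kcal/mol that covers eight cases of ten; the pair's order holds: the isopropoxy member has the lower barrier in electronic energy and in the zero-point-corrected energy.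

How often such an estimate holds was counted on some computed cases of the class; for further cases it may hold less often.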